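`O=[C:8]1[CH:1]=[C:9](C(F)(F)F)[CH2:2]1`

Which bonds have to be made and broken among C8, C1, C9 and C2? Here is the reaction as drawn: `O=[C:8]1[CH:1]=[C:9](C(F)(F)F)[CH2:2]1>>O=[C:8]=[CH:1][C:9](C(F)(F)F)=[CH2:2]`. As drawn, from left to right, this step is an electrocyclic ring opening of a cyclobutenone to a vinylketene.

Start on the left, with `O=[C:8]1[CH:1]=[C:9](C(F)(F)F)[CH2:2]1`. What do you see in this molecule? You see a four-membered ring of carbon atoms, in which C8 is joined to C1, C1 to C9, C9 to C2, and C2 back to C8. C8 is the carbonyl carbon and carries the oxygen by a double bond outside the ring. C1 carries one hydrogen and has its double bond to C9. C9 carries the trifluoromethyl group, the only substituent on the ring besides that oxygen. C2 is a ring methylene with two hydrogens, held by single bonds to C9 and to C8.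

So what has to change? One bond breaks: C8-C2, the ring bond between the carbonyl carbon and the methylene carbon. No bond forms between atoms that were apart. The other three changes are changes of order between atoms that are already joined. C8-C1 rises to a double bond. C9-C2 rises to a double bond. C1-C9 drops to a single bond.

What is new on the right, in `[CH2:2]=[C:9]([CH:1]=[C:8]=O)C(F)(F)F`? The ring is gone, and the four carbons now form an open chain running from C8 to C2. C8 bears two double bonds, one to the oxygen and one to C1, and has no other neighbour. C1 keeps its hydrogen, C9 keeps the trifluoromethyl group, and C2 is now a methylene end.

In this class one molecule passes through the saddle point; level, geometries and harmonic frequencies: B3LYP-D3(BJ)/def2-SVP, gas phase; both barriers count from the minimum at the reactant end of the path. Vibrations keep half a quantum each even at absolute zero: the zero-point energy; its change on the way to the saddle point goes into the barrier. In electronic energy 25.4 kcal/mol, with zero-point energy 23.7 kcal/mol: this reaction's correction comes to -1.7 kcal/mol. Four in five of 96 counted reactions of the class show a correction from -1.8 kcal/mol to -1.4 kcal/mol, median -1.6 kcal/mol. What to try on a further reaction of the class: take off 1.6 kcal/mol, allow a margin of 0.2 kcal/mol; at least four cases in five stayed inside that. For this reaction the median correction gives 23.8 kcal/mol, the computed barrier 23.7 kcal/mol: a gap of 0.1 kcal/mol, inside the margin.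

How often such an estimate holds was counted on some computed cases of the class; for further cases it may hold less often.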